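Which groups sit on or next to the reacting atoms of `CO/[CH:2]=[CH:8]/[CH:1]=[CH2:6].C[C:9](c1ccco1)=[S:3]>>CO[C@@H:2]1[CH:8]=[CH:1][CH2:6][S:3][C@:9]1(C)c1ccco1`? The diene `[CH2:6]=[CH:1]/[CH:8]=[CH:2]/OC` is a chain running C2, C8, C1, C6. Its end carbon C2 carries a methoxy group and one hydrogen, and its other end, C6, is an unsubstituted methylene group. In the thiocarbonyl compound `C[C:9](=[S:3])c1ccco1`, C9 carries a methyl group and a furan ring, joined through the carbon next to the ring oxygen, and is double-bonded to S3.

As drawn, from left to right, this step is a hetero-Diels-Alder reaction of a diene with a thiocarbonyl compound.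

Which new bonds are drawn? Two bonds form: C2-C9 joins one end of the diene to the thiocarbonyl carbon, and C6-S3 joins the other end to sulfur.

What becomes of the double bonds? C2-C8 drops to a single bond, C1-C6 drops to a single bond, and C9-S3 drops to a single bond, while C8-C1 rises to a double bond.

What is new in the product `CO[C@@H:2]1[CH:8]=[CH:1][CH2:6][S:3][C@:9]1(C)c1ccco1`? It has a six-membered ring with one sulfur atom in it. C9 now bears the methyl group, the furan ring, S3 and C2, and S3 links C9 to the methylene carbon C6.

Barriers from the separated molecules, in electronic energy, in the gas phase, on geometries optimised at B3LYP-D3(BJ)/def2-SVP. 18.9 kcal/mol at B3LYP/def2-SVP, 5.8 kcal/mol at B3LYP-D3(BJ)/def2-SVP: this step's barrier moves by -13.1 kcal/mol between the two. That move has a median of -12.4 kcal/mol in its class (148 steps computed alike) and runs from -14.7 kcal/mol to -9.6 kcal/mol in eight of ten: this step lies inside that span. For a next step computed alike expect the barrier at B3LYP-D3(BJ)/def2-SVP within 2.8 kcal/mol of its barrier at B3LYP/def2-SVP plus the class's median: the sum lay that near in eight of ten or more of the steps counted. By themselves this step's two barriers differ by 13.1 kcal/mol; the sum comes to 6.5 kcal/mol with the median, 0.7 kcal/mol away: within the allowance. The 148 steps counted include this step.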